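We write the first reaction across the top of the board, `C[CH:12]([O:10]O)[CH2:6][CH2:8]O>>C[CH:12]=[CH2:6].O[O:10][CH2:8]O`, and the second reaction under it, `O=C[NH:11][CH2:1][CH3:3]>>O=C[NH+:11]=[CH-:1].[CH4:3]`. Let us read the left-hand sides in that order. The first reaction starts from `C[CH:12]([CH2:6][CH2:8]O)[O:10]O`, an unbranched chain of four carbons. One end of the chain is a methyl group. Next to it stands C12, which carries one hydrogen and a hydroperoxide group, and O10 is the oxygen of that group bound to C12. Then come two methylene carbons, C6 and C8 in that order along the chain, and C8 bears a hydroxyl group at the other end. The second reaction starts from `[CH3:3][CH2:1][NH:11]C=O`, an amide. A formyl group sits on N11, N11 carries one hydrogen of its own, and an ethyl group is its third substituent. Within the ethyl group C1 is the methylene carbon bound to N11, C3 is the methyl carbon, and H1 is one of the two hydrogens on C1.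

Now we follow the atoms, top drawing to begin with. In the first reaction O10 leaves C12 and lands on C8. Here C12-O10 breaks and C8-O10 forms. The hydroperoxide group arrives on C8 whole, its oxygen-oxygen bond intact. C8-C6 breaks too, and the chain is severed between the two methylene carbons. C12-C6 rises to a double bond. On the right-hand side C12 and C6 stand in propene, with the methyl group still on C12, and C8 holds a hydroxyl group and a hydroperoxide group on the same carbon. What is there at the end that was absent at the start is an alkene and a carbon with two oxygens on it. At the saddle point of the first reaction the reacting atoms form a ring of four atoms: C12, C6, C8 and O10.

In the second reaction H1 moves from C1 to C3. Here C1-H1 breaks and C3-H1 forms. C3-C1 breaks too, and the ethyl group is gone from the drawing. C3 ends up in methane, with the former H1 on it. C1-N11 rises to a double bond. The structure that remains keeps the formyl group on N11, puts a formal plus on N11 and a formal minus on C1, and leaves C1 with one hydrogen. At the saddle point of the second reaction three of the four named atoms form a ring, and a bond that changes lies outside it.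

Each drawing has a carbon-carbon bond that breaks, each carries something across to a carbon, and each ends with a new double bond at one carbon of the broken bond. The travelling group of the first reaction is bound through oxygen, and the travelling atom of the second reaction is a hydrogen. The new double bond joins two carbons in the first reaction and a carbon to a nitrogen in the second. Formal charges appear on the right-hand side of the second reaction alone. In the first reaction the hydrogens sit on the methyl group, on C12, on the two methylene carbons and on the oxygens at the ends of the hydroxyl and hydroperoxide groups. In the second reaction they sit on the formyl carbon, on N11, on C1 and on C3. Holding the two drawings side by side, we note that in the second reaction a hydrogen is among the atoms whose bonds form or break, in the first reaction none is; both start from one molecule and end as more than one; the two are paired because their electronic barriers lie within 5.0 kcal/mol, their heavy atoms within three, they share no molecule and are not of one class.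

All barriers here stand at ωB97M-V/def2-TZVP on geometries from B3LYP-D3(BJ)/def2-SVP in the gas phase; each barrier is counted from the minimum at the reactant end of the path. Temperature 298.15 K; zero-point and thermal terms from a frequency calculation at B3LYP-D3(BJ)/def2-SVP. For the first reaction, in kcal/mol: 93.5 in electronic energy, 89.7 with zero-point energy, 89.8 as an enthalpy, 89.9 as a free energy (harmonic, 1 atm), 89.9 as a free energy (low modes after Grimme, 1 M). For the second reaction, in kcal/mol: 90.9 in electronic energy, 85.4 with zero-point energy, 85.8 as an enthalpy, 84.6 as a free energy (harmonic, 1 atm), 84.8 as a free energy (low modes after Grimme, 1 M). A move of the standard state from 1 atm to 1 M changes neither free-energy barrier: one species goes in and one saddle point comes out in each reaction. The low modes' treatment after Grimme moves the first reaction's barrier by 0.0 and the second's by +0.2 kcal/mol in the last step, apart from the standard state.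

In electronic energy the first reaction's barrier is the higher by 2.6 kcal/mol, in free energy (low modes after Grimme, 1 M) by 5.1 kcal/mol: the gap has grown by 2.5 kcal/mol. Zero-point energy gives +1.7, the step to enthalpy -0.3, the step to free energy +1.3 and the last step -0.2 kcal/mol to the first reaction's barrier less the second's; a plus raises the first reaction's barrier against the second's. The largest of the four parts is that of zero-point energy; in 81 of every 100 pairs of this kind (a hydrogen at the changing bonds in one reaction alone; both from one molecule to more than one) chosen as this one is, computed alike, in which one step leads at all, the same step leads. Adding zero-point energy moves the second reaction's barrier by -5.5 and the first reaction's by -3.8 kcal/mol: the second reaction's step is the lower.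

In the second reaction as drawn, C1-H1 breaks at the methylene carbon of the ethyl group, the carbon bound to N11. Counted off the drawings, the first reaction has ten bonds to hydrogen at its start and the second seven. The first reaction has ten modes above 2,500 cm-1 in the reactant and ten at the saddle point; the second has seven and six; in both the first count equals the number of bonds to hydrogen atoms; in the second reaction one bond to hydrogen breaks, C1-H1, and one such mode is missing at the saddle point; in the first reaction none breaks and none is missing. Of the two zero-point steps the modes above 2,500 cm-1 give +0.7 in the first reaction and -4.2 kcal/mol in the second, the lower in the second reaction; all other modes together give -4.5 in the first and -1.3 kcal/mol in the second. As in 82 of 100 pairs of this kind, the reaction with a hydrogen among the atoms whose bonds form or break has the lower zero-point step; this share is counted over all pairs of the kind, and asks only which zero-point step is the lower. The modes above 2,500 cm-1 are the stretches of the bonds to hydrogen; in the second reaction the hydrogen whose bond breaks has no such stretch at the saddle point, and that stretch's zero-point energy comes off the barrier; the modes above 2,500 cm-1 put 4.9 kcal/mol between the two zero-point steps, and all other modes together close 3.2 kcal/mol of that gap again.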